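I take the drawing as it stands: `[c:2]1c(c(ccc1)N(C)C)N(C[CH:5]=[CH2:1])C(=O)Nc1ccncc1>>N(C)(C)c1ccc[c:2]2c1N(C[C@H:5]2[CH2:1])C(Nc1ccncc1)=O`. C5-C2 has to form. C1-C5 becomes single. The drawing shows no bond that breaks. In kind, the step is an attack of an aryl radical on an allyl group that closes a five-membered ring. Now the neighbours. C2 is the ring carbon that carries no hydrogen, and it bears the unpaired electron in the reactant. The ring carbon next to C2 holds a nitrogen. That nitrogen carries the allyl chain and a carbonyl group, and the carbonyl group is joined through a second nitrogen to a pyridine ring. The next ring carbon along holds the dimethylamino group. On the chain, C5 is the inner alkene carbon and C1 is the terminal methylene carbon. In the product, C1 bears the unpaired electron, and C5 is a ring member with C1 attached to it. That settles the drawing. Two questions on geometry come next. How close are C5 and C2 in the transition state? How long is C1-C5 there? The calculation finds a C5-C2 separation of 2.31 Å in the transition structure and a C1-C5 distance of 1.34 Å at the saddle point. For comparison I take a C1-C5 distance of 1.33 Å at the path's reactant end. Now the energy. How high is the climb to this geometry? I count energies this way: energies are gas-phase electronic energy, counted from the path's first minimum. Energies and coordinates stem from a neural network potential named OrbMol v2. For this step I write down a barrier that comes to 1.6 kcal/mol. Where does the step finish? The optimised product has a C5-C2 separation of 1.52 Å at the product end of the path and a C1-C5 distance of 1.48 Å at the end of the path. On energy I record a -36.1 kcal/mol reaction energy between the minima at either end. The barrier belongs to one initial conformer. The potential was built to copy ωB97M-V in def2-TZVPD.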